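In `COC/[C:7](=[CH:1]/[N-:9][N+:8]#[C:3]C)[CH3:5]>>COC[C:7](/[CH:1]=[N:9]\[N:8]=[CH:3]\C)=[CH2:5]`, which bonds change, and what barrier does the step have?

The bond H5-C3 has to form, and the bond H5-C5 has to break. As drawn, from left to right, this step is a [1,6] shift of hydrogen from a methyl group, cis to the dipole on the far carbon of the vinyl group, to the nitrile carbon of an N-vinyl nitrile imine, giving an azine. This shift is one of two rival steps of this nitrile imine, and this calculation does not show it to beat the other, ring closure to a 4H-pyrazole. Let us read the reactant along its chain, starting at C5. C5 is the methyl carbon that gives up H5, and it stands on C7. C7 also carries a methoxymethyl group and is joined by a double bond to C1, which bears one hydrogen. C1 is bonded to N9, the nitrogen with the formal negative charge. N9 is bonded to N8, which has the formal positive charge and a triple bond to C3. C3 carries a methyl group and, in the reactant, no hydrogen. The hydrogen therefore passes between the two ends of a chain of six heavy atoms: C5, C7, C1, N9, N8 and C3. In the product, neither nitrogen carries a formal charge. C3 bears the former H5 beside its methyl group, and N8-C3 is a double bond. C5-C7 rises to a double bond, which makes C5 a methylene end. C1-N9 rises to a double bond, and C7-C1 drops to a single bond.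

Counted from the reactant at its lowest located minimum: electronic energies, gas phase, geometries from B3LYP-D3(BJ)/def2-SVP throughout. 23.8 kcal/mol at B3LYP-D3(BJ)/def2-SVP, 24.0 kcal/mol at B3LYP-D3(BJ)/def2-TZVP: this step's barrier moves by +0.2 kcal/mol between the two. In its class 99 steps are computed alike, median move +0.5 kcal/mol; eight of ten are found in the span from +0.3 kcal/mol to +1.0 kcal/mol: this step lies under the lower end of that span. A small median move, +0.5 kcal/mol: the allowance is what to mind; for a next step computed alike expect the barrier at B3LYP-D3(BJ)/def2-TZVP within 0.5 kcal/mol of its barrier at B3LYP-D3(BJ)/def2-SVP plus the class's median: among the steps counted the allowance covered eight of ten or more. If nothing is added, this step's barrier at B3LYP-D3(BJ)/def2-SVP is 0.2 kcal/mol off the one at B3LYP-D3(BJ)/def2-TZVP; with the median added the sum reads 24.3 kcal/mol and misses by 0.3 kcal/mol: within the allowance; on this step the median added makes the miss larger, not smaller; the allowance is the longer of the span's two sides from the median, so a step beyond the end nearer the median can still lie within the allowance. This step does not belong to the 99 steps counted.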